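In `C[O:3][C:5][CH2:6]c1cccnc1>>C[O:3]/[CH:5]=[CH:6]\c1cccnc1`, the carbene carbon C5 carries a methoxy group through O3 and has C6 as its one other neighbour; C5 bears no hydrogen. C6, next to it, is a methylene carbon, holding H6, a second hydrogen and a pyridine ring. The pyridine ring is six-membered, with its nitrogen meta to the ring carbon that carries the side chain. O3 in turn carries a methyl group. Both species are neutral and have the same atoms, and the reactant and the product are isomers. As drawn, from left to right, this step is a 1,2-shift of hydrogen in a singlet carbene. The atom that moves is H6. It starts on C6 and ends on C5, the neighbouring carbon, so H6-C5 forms and H6-C6 breaks in the same step. C6-C5 is a single bond in the reactant and a double bond in the product: it rises to a double bond. O3-C5 is drawn as a single bond on both sides, and the methoxy group stays on C5. Counting neighbours gives the same account. C5 goes from two neighbours, O3 and C6, to three, with H6 as the new one. C6 goes from four neighbours to three: C5, the ring carbon and its second hydrogen. The hydrogen count runs the same way: C5 has none in the reactant and one in the product, C6 has two in the reactant and one in the product. The pyridine ring, its bond to C6 and the methyl group on O3 are drawn alike on both sides. The product is an enol ether, with the methoxy group on C5 and the pyridine ring on C6, and each of these two carbons holds one hydrogen. As drawn, the methoxy group and the pyridine ring stand cis across C6-C5. A bond's progress is the share made of its change in Wiberg bond order from end to end of the path; the energies, electronic, in the gas phase, at B3LYP-D3(BJ)/def2-SVP, count from the minimum at the reactant end of the path. This step's barrier is 23.4 kcal/mol and its reaction energy -50.3 kcal/mol. The saddle point in numbers: H6-C5 1.32 Å (bond order 0.44) and H6-C6 1.33 Å (bond order 0.46). There the two forming and breaking bonds have come 48% of their way on the mean; in its class, 74 steps computed alike, the median is 48% and eight of ten lie between 38% and 52%: this step lies inside that span. Up to a reaction energy of -53.6 kcal/mol, their median, these steps make up the more downhill half, with saddle points at a median of 44%; the other half at 51%: in this class the bonds have come less far at the saddle points of the more downhill steps; this step is of the less downhill half. Three classes computed alike, in the order of their median reaction energies, each with that median and with the median of how far the bonds have come at its saddle points: this step's class, 74 steps: -53.6 kcal/mol, 48%; a 6 pi electrocyclic ring closure, 174 steps: -22.7 kcal/mol, 40%; a cheletropic loss of sulfur dioxide from a 3-sulfolene to a diene, 485 steps: +1.0 kcal/mol, 54%. Eight of ten or more of the steps of this step's class keep within 10 points of its median; allow for as much on a next step of the class; less far the more downhill that next step is. At the more reliable ωB97M-V/def2-TZVP the median reaction energy for the cheletropic loss of sulfur dioxide from a 3-sulfolene to a diene would be about +14 kcal/mol in place of +1.0 kcal/mol.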